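`NC1C[CH2:2][CH:7]1/[CH:3]=[CH:4]\O`

One bond has to be made and one has to be broken: C4-C2 forms and C2-C7 breaks. The reaction as drawn is `NC1C[CH2:2][CH:7]1/[CH:3]=[CH:4]\O>>NC1C[CH2:2][CH:4](O)[CH:3]=[CH:7]1`.

In the starting material, `NC1C[CH2:2][CH:7]1/[CH:3]=[CH:4]\O`, the four-membered ring holds C2 and C7 as neighbours, and the amino group sits on the ring carbon next to C7. C7 also carries a side chain of two carbons, C3 and C4, joined by a double bond, with the hydroxyl group on C4. In the product, `NC1[CH:7]=[CH:3][CH:4](O)[CH2:2]C1`, the ring has six members: the amino carbon, the ring methylene beside it, C2, C4, C3 and C7. C2 has left C7 and now sits on C4, so the side chain has been taken into the ring. The hydroxyl group is still on C4 and the amino group is still on its own carbon. C3-C7 rises to a double bond and C4-C3 drops to a single bond, so the double bond of the side chain has moved over by one position into the ring. That is a ring enlargement from four members to six, with no atom added or lost.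

In the calculation the reacting atoms at the transition state are C2, C7, C3 and C4, and they form a ring of four atoms.

A word on the numbers that come next: the level is B3LYP-D3(BJ)/def2-SVP in the gas phase and the energies are given in electronic energy, unless something else is named; a barrier is counted from the minimum at the reactant end of the path. Also, charges are IAO charges and bond orders are Wiberg bond orders in the IAO basis.

Both bonds run through C2, so C2 is the atom to watch, with C7 on one side and C4 on the other. At 1% of the stretch of the path in which the bonds change the electronic energy at B3LYP-D3(BJ)/def2-SVP in the gas phase is 60.8 kcal/mol above the minimum at the reactant end of the path, with C4-C2 at 2.71 Å (bond order 0.02), C2-C7 at 1.95 Å (0.87).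

How high is the barrier that this shift has to cross? The calculation gives a 92.2 kcal/mol barrier in electronic energy above the minimum at the reactant end of the path at B3LYP-D3(BJ)/def2-SVP in the gas phase. Right beside it stands a 96.6 kcal/mol barrier in electronic energy above the minimum at the reactant end of the path at ωB97M-V/def2-TZVP//B3LYP-D3(BJ)/def2-SVP in the gas phase.

Where does the transition state lie on the way? The transition state comes at 34% of the stretch of the path in which the bonds change. Judged by how far the bond changes have come at the transition state, 48% on average (under 40% early, over 60% late), the transition state is central; the per cent of the stretch says where it lies on the way, which is another measure.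

Back to C2 and its two partners, C4 and C7. At 75% of the stretch of the path in which the bonds change the electronic energy at B3LYP-D3(BJ)/def2-SVP in the gas phase is 45.2 kcal/mol above the minimum at the reactant end of the path, with C4-C2 at 2.12 Å (bond order 0.79), C2-C7 at 2.59 Å (0.02). At 75% of that stretch the path is not yet at its end: the energy there lies 57.4 kcal/mol above the minimum at the product end of the path. The whole step comes with a -12.2 kcal/mol reaction energy in electronic energy between the minima at the two ends of the path at B3LYP-D3(BJ)/def2-SVP in the gas phase.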